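Two new bonds have to be made in `O=[C:9]=[C:5](Cl)Cl.CC[C:7]#[C:6]c1ccoc1>>CC[C:7]1=[C:6](c2ccoc2)[C:9](=O)[C:5]1(Cl)Cl`, C5-C7 and C9-C6. C5-C9 drops to a single bond, and C6-C7 drops to a double bond. As drawn, from left to right, this step is a [2+2] cycloaddition of a ketene with an alkyne to a cyclobutenone. The product is a ring of four carbon atoms that bears a carbonyl group, two chlorine atoms on one ring carbon, an ethyl group and a furan ring. In it C5 holds the two chlorine atoms, C9 is the carbonyl carbon, C7 carries the ethyl group and C6 carries the furan ring.

How high is the saddle point on the way to this ring? From which starting point is that height counted, what becomes of the number when the method of evaluating the energy is exchanged, and where does the step end? The level is ωB97M-V/def2-TZVP//B3LYP-D3(BJ)/def2-SVP in the gas phase, the energies are given in electronic energy and a barrier is counted from the separated molecules, unless something else is named. The step has a barrier that comes to 11.9 kcal/mol in electronic energy above the separated molecules at ωB97M-V/def2-TZVP//B3LYP-D3(BJ)/def2-SVP in the gas phase.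

The reactant end of the path holds a complex of the two partners, a minimum of its own, and the count can begin there. The same saddle point then carries a barrier that comes to 17.7 kcal/mol in electronic energy above the complex of the two partners at ωB97M-V/def2-TZVP//B3LYP-D3(BJ)/def2-SVP in the gas phase. The gap between the two zeros can also be read at the level of the geometry. Counted from the complex of the two partners the barrier in electronic energy at B3LYP-D3(BJ)/def2-SVP in the gas phase is 8.6 kcal/mol higher than counted from the separated molecules. The depth of the complex is no sharp number here: in a double-zeta basis close partners borrow each other's basis functions, and that lowers both the complex and the transition state by a few kcal/mol against the separated molecules.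

What happens to the height when the structures stay as they are and only the method of evaluating them is exchanged? With the saddle point and the minima on both sides kept as optimised at B3LYP-D3(BJ)/def2-SVP, the barrier in electronic energy above the separated molecules in the gas phase comes to 6.3 kcal/mol at B3LYP-D3(BJ)/def2-SVP, 8.9 kcal/mol at B3LYP-D3(BJ)/def2-TZVP, 3.5 kcal/mol at PBE0-D3(BJ)/def2-SVP, 12.8 kcal/mol at ωB97X-D/def2-TZVP and 11.9 kcal/mol at ωB97M-V/def2-TZVP. Taken one at a time against the geometry's own level, the comparisons start with the basis set: going from B3LYP-D3(BJ)/def2-SVP to B3LYP-D3(BJ)/def2-TZVP//B3LYP-D3(BJ)/def2-SVP, in electronic energy in the gas phase, raises the barrier, counted from the separated molecules, by 2.6 kcal/mol. With the basis set kept, going from B3LYP-D3(BJ)/def2-SVP to PBE0-D3(BJ)/def2-SVP//B3LYP-D3(BJ)/def2-SVP, in electronic energy in the gas phase, lowers the barrier, counted from the separated molecules, by 2.8 kcal/mol. With functional and basis set both exchanged, going from B3LYP-D3(BJ)/def2-SVP to ωB97X-D/def2-TZVP//B3LYP-D3(BJ)/def2-SVP, in electronic energy in the gas phase, raises the barrier, counted from the separated molecules, by 6.5 kcal/mol.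

The medium comes last, with two continuum treatments for each of two solvents. The barrier, counted from the separated molecules, falls by 2.9 kcal/mol on the way from the gas phase into a conductor-like polarizable continuum model of acetonitrile, at B3LYP-D3(BJ)/def2-SVP, in electronic energy, and the barrier, counted from the separated molecules, falls by 3.0 kcal/mol on the way from the gas phase into the SMD (solvation model based on density) continuum model of acetonitrile, at B3LYP-D3(BJ)/def2-SVP, in electronic energy. The second solvent gives a pair of its own: the barrier, counted from the separated molecules, falls by 1.5 kcal/mol on the way from the gas phase into a conductor-like polarizable continuum model of toluene, at B3LYP-D3(BJ)/def2-SVP, in electronic energy, and the barrier, counted from the separated molecules, falls by 1.1 kcal/mol on the way from the gas phase into the SMD (solvation model based on density) continuum model of toluene, at B3LYP-D3(BJ)/def2-SVP, in electronic energy.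

Where does the step lead? The step shows a reaction energy that comes to -54.1 kcal/mol in electronic energy between the minima at the two ends of the path at B3LYP-D3(BJ)/def2-SVP in the gas phase. It also shows a reaction energy that comes to -53.8 kcal/mol in electronic energy between the minima at the two ends of the path at ωB97M-V/def2-TZVP//B3LYP-D3(BJ)/def2-SVP in the gas phase.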